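`CC(C)(C)/[CH:8]=[CH:6]/[CH2:4][S@@:9](C)=[O:2]`

A tert-butyl group sits on C8 and a methyl group on S9 in the step drawn as `CC(C)(C)/[CH:8]=[CH:6]/[CH2:4][S@@:9](C)=[O:2]>>CC(C)(C)[C@H:8]([O:2][S:9]C)[CH:6]=[CH2:4]`. The step drawn here, read from left to right, is a [2,3]-sigmatropic rearrangement of an allylic sulfoxide or selenoxide (the Mislow-Evans type). The reactant is an allylic sulfoxide: S9 carries the methyl group, the oxygen O2 and the methylene carbon C4, and it is a stereocentre as drawn. C4 is joined to C6 of the trans double bond C8-C6, whose other end, C8, bears the tert-butyl group and one hydrogen. The product is a sulfenate ester, in which O2 stands between S9 and C8. Its S9 has two neighbours, the methyl group and O2, and carries no stereo mark. Its C8 is a stereocentre that bears hydrogen, the tert-butyl group, O2 and a vinyl group, made up of C6 and the methylene end C4. On the product side, C8-O2 is the new bond and C4-S9 is gone. C8-C6 drops to a single bond, C6-C4 rises to a double bond, and S9-O2 drops to a single bond. S9, O2, C8, C6 and C4 are the five atoms of the ring at the transition state. By reaction energy is meant the difference between the reactant and the product, each at its lowest located minimum; the comparison is of electronic energies in the gas phase; both levels are run on one set of geometries, from B3LYP-D3(BJ)/def2-SVP. This step's reaction energy reads -9.7 kcal/mol at B3LYP-D3(BJ)/def2-SVP and -0.1 kcal/mol at ωB97M-V/def2-TZVP: the reaction energy shifts by +9.6 kcal/mol. Among the 139 steps counted for this class, the same change of level shifts the reaction energy by +8.8 kcal/mol in the median, by +2.1 kcal/mol to +10.7 kcal/mol in eight of ten; this step is among those counted and lies inside that span. For a further step of this class, add 8.8 kcal/mol to its reaction energy at B3LYP-D3(BJ)/def2-SVP to estimate the one at ωB97M-V/def2-TZVP, with a margin of 6.7 kcal/mol (how far that span reaches from its median); the margin is on the shift between the two levels alone, not on how accurate either level is. Worked on this step, -9.7 kcal/mol plus 8.8 kcal/mol makes -0.9 kcal/mol; at ωB97M-V/def2-TZVP the calculation gives -0.1 kcal/mol, 0.8 kcal/mol away, inside the margin. In solution an allylic sulfoxide is as a rule more stable than its sulfenate, so that rearrangement usually runs slightly uphill.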